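I read the groups off the drawing: `CC/[N:8]=[C:9](\C)[O:2][C:6](=O)C(F)(F)F>>CC[N:8]([C:9](C)=[O:2])[C:6](=O)C(F)(F)F`. On the left, N8 carries an ethyl group and a double bond to C9. C9 carries a methyl group and O2. O2 is bonded to C6, and C6 holds a carbonyl oxygen and the trifluoromethyl group. On the right, N8 carries the ethyl, acetyl and trifluoroacetyl groups. So N8-C6 forms and O2-C6 breaks. C9-O2 rises to a double bond, and C9-N8 drops to a single bond.

As drawn, from left to right, this step is a Mumm rearrangement.

What should this cost? The forecaster reasoned that C6 must bond to O2 and N8 at once. It expected an intrinsic penalty from a poor angle of attack by N8. It expected the trifluoromethyl group to make C6 electrophilic and its bond to O2 weak. The forecaster judged that this help would cover only part of the penalty. The product should lie below the reactant. The forecaster reasoned that a carbonyl in place of the carbon-nitrogen double bond would be a net gain, and that sharing the nitrogen lone pair between two carbonyls would add to it. It expected the substitution at N8 to temper that gain.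

Now I commit to a convention. Unless something else is named, barriers are counted from the reactant at its lowest located minimum and given in electronic energy, in the gas phase, at ωB97M-V/def2-TZVP//B3LYP-D3(BJ)/def2-SVP.

I start with the bare energy. The calculation gives a 13.3 kcal/mol barrier above the reactant at its lowest located minimum, in electronic energy at ωB97M-V/def2-TZVP//B3LYP-D3(BJ)/def2-SVP in the gas phase.

The blind forecast of 32.0 kcal/mol for the barrier in electronic energy above the reactant at its lowest located minimum at ωB97M-V/def2-TZVP//B3LYP-D3(BJ)/def2-SVP in the gas phase was 18.7 kcal/mol too high.

Next I add the zero-point term. That makes a 12.9 kcal/mol barrier above the reactant at its lowest located minimum, in electronic energy with zero-point energy at ωB97M-V/def2-TZVP//B3LYP-D3(BJ)/def2-SVP in the gas phase.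

The enthalpy of activation is the heat content of the saddle point minus that of the reactant, with zero-point and thermal terms included. I write down a 12.4 kcal/mol barrier above the reactant at its lowest located minimum, in enthalpy at ωB97M-V/def2-TZVP//B3LYP-D3(BJ)/def2-SVP in the gas phase. Going from electronic energy to enthalpy at B3LYP-D3(BJ)/def2-SVP in the gas phase moves the barrier, counted from the reactant at its lowest located minimum, by 0.9 kcal/mol: the two values count as about the same.

I get a 14.9 kcal/mol barrier above the reactant at its lowest located minimum, in free energy (harmonic, 1 atm) at ωB97M-V/def2-TZVP//B3LYP-D3(BJ)/def2-SVP in the gas phase. Going from electronic energy to free energy (harmonic, 1 atm) at B3LYP-D3(BJ)/def2-SVP in the gas phase raises the barrier, counted from the reactant at its lowest located minimum, by 1.6 kcal/mol.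

The low modes come next. With their treatment I have a 14.0 kcal/mol barrier above the reactant at its lowest located minimum, in free energy (low modes after Grimme, 1 atm) at ωB97M-V/def2-TZVP//B3LYP-D3(BJ)/def2-SVP in the gas phase.

Then the standard state. The harmonic count gives a 14.9 kcal/mol barrier above the reactant at its lowest located minimum, in free energy (harmonic, 1 M) at ωB97M-V/def2-TZVP//B3LYP-D3(BJ)/def2-SVP in the gas phase. The count with treated low modes gives a 14.0 kcal/mol barrier above the reactant at its lowest located minimum, in free energy (low modes after Grimme, 1 M) at ωB97M-V/def2-TZVP//B3LYP-D3(BJ)/def2-SVP in the gas phase.

From where am I counting? So far, from the reactant at its lowest located minimum. The reactant end of the path is a starting point of its own. Counted from there, I find an 11.9 kcal/mol barrier above the minimum at the reactant end of the path, in electronic energy at ωB97M-V/def2-TZVP//B3LYP-D3(BJ)/def2-SVP in the gas phase.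

Where does the step lead?

The step has a -17.6 kcal/mol reaction energy between the reactant and the product, each at its lowest located minimum, in electronic energy at ωB97M-V/def2-TZVP//B3LYP-D3(BJ)/def2-SVP in the gas phase.

The blind forecast of -12.0 kcal/mol for the reaction energy in electronic energy between the reactant and the product, each at its lowest located minimum at ωB97M-V/def2-TZVP//B3LYP-D3(BJ)/def2-SVP in the gas phase was 5.6 kcal/mol too high.

The path has a -15.7 kcal/mol reaction energy between the minima at the two ends of the path, in electronic energy at ωB97M-V/def2-TZVP//B3LYP-D3(BJ)/def2-SVP in the gas phase.

I note a -17.4 kcal/mol reaction energy between the minima at the two ends of the path, in electronic energy at B3LYP-D3(BJ)/def2-SVP in the gas phase.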